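Student: In `Cl[c:4]1o[cH:1][cH:9][cH:7]1.O=C/[CH:3]=[CH:5]/c1ccco1>>O=C[C@@H:3]1[C@:4]2(Cl)O[C@@H:1]([CH:9]=[CH:7]2)[C@H:5]1c1ccco1`, which bonds have to be made and broken, and what stands on each side of this step?

Tutor: Two bonds have to be made, C4-C3 and C1-C5. Neither partner loses an atom, and what gives way are double bonds.

As drawn, from left to right, this step is a Diels-Alder reaction.

On the left stand two molecules. One is a furan ring with a chlorine atom on C4. Drawn with alternating bonds, this ring has double bonds at C4-C7 and C9-C1 and a single bond at C7-C9, and its oxygen joins C4 to C1. The other molecule is an aldehyde with a trans carbon-carbon double bond between C3 and C5. C3 carries the formyl group, and C5 carries a second furan ring, attached through the carbon next to that ring's oxygen.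

On the right stands one molecule, the adduct of the two. C3-C5 drops to a single bond, C4-C7 drops to a single bond, and C9-C1 drops to a single bond, while C7-C9 rises to a double bond. The new bonds C4-C3 and C1-C5 close a six-membered carbon ring running through C1, C9, C7, C4, C3 and C5. The oxygen now bridges C4 and C1 across that ring.

C4 bears the chlorine atom, the oxygen, C7 and C3. C1 bears a hydrogen, the oxygen, C9 and C5. C3 bears a hydrogen, the formyl group, C4 and C5. C5 bears a hydrogen, the second furan ring, C1 and C3. All four are drawn as stereocentres.

By reaction energy is meant the difference between the separate, relaxed molecules of the two sides; the energies are electronic, in the gas phase; one set of geometries, optimised at B3LYP-D3(BJ)/def2-SVP, serves both levels.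

This step's reaction energy is -4.4 kcal/mol at M06-2X/def2-TZVP and -10.0 kcal/mol at ωB97M-V/def2-TZVP, a shift of -5.6 kcal/mol.

In this class, with 4,069 steps counted, shifts run from -4.1 kcal/mol to -1.8 kcal/mol in eight cases of ten, with a median of -2.7 kcal/mol; this step is among those counted and lies under that span.

On a further step of the class, the class's rule gives its reaction energy at ωB97M-V/def2-TZVP as the one at M06-2X/def2-TZVP less 2.7 kcal/mol, with a margin of 1.4 kcal/mol (how far the span above reaches from its median); such a margin covers the move from one level to the other and says nothing of the error left at the second.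

For this step the rule yields -4.4 kcal/mol less 2.7 kcal/mol, that is -7.1 kcal/mol, where ωB97M-V/def2-TZVP gives -10.0 kcal/mol, a gap of 2.9 kcal/mol, outside the margin.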